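`C1C[C:9]([CH:4]=[CH2:1])=[CH:7]C1.C[C:8]#[C:5]C#N`

The ring of reacting atoms in which the bonds change at the transition state has six members: C1, C4, C9 and C7 of `C1C[C:9]([CH:4]=[CH2:1])=[CH:7]C1`, and C5 and C8 of `C[C:8]#[C:5]C#N`. In the first molecule, C1 and C4 make up the vinyl group, C9 is the ring carbon that carries it, and C7 is the ring carbon joined to C9 by the double bond. In the second, a triple bond joins C5, which carries the cyano group, to C8, which carries the methyl group.

C1 and C7 are the ends of a chain of four carbons, and each of them must take up one carbon of the triple bond. Two pairings are open, and these are the two paths. Path 2 is drawn as `C1C[C:9]([CH:4]=[CH2:1])=[CH:7]C1.C[C:8]#[C:5]C#N>>C[C:8]1=[C:5](C#N)[CH2:1][CH:4]=[C:9]2CCC[C@H:7]21`. Here C1-C5 forms and C7-C8 forms. Path 1 is drawn as `C1C[C:9]([CH:4]=[CH2:1])=[CH:7]C1.C[C:8]#[C:5]C#N>>C[C:8]1=[C:5](C#N)[C@H:7]2CCC[C:9]2=[CH:4][CH2:1]1`. Here C1-C8 forms and C7-C5 forms.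

The remaining changes read alike in both drawings: C4-C9 rises to a double bond, C1-C4 drops to a single bond, C9-C7 drops to a single bond, and the triple bond between C5 and C8 ends as a double bond. Both products carry a new ring of six carbons, joined to the old five-membered ring along C9-C7. They differ in one point: on path 1 the carbon with the cyano group is bonded to C7, and on path 2 the carbon with the methyl group is.

Three things are open. Do the two pairings end at products of different energy? Do they meet different barriers? And how evenly do the two new bonds of each path form at the transition state?

The products come up for answer here. Energies are given in electronic energy at ωB97M-V/def2-TZVP//B3LYP-D3(BJ)/def2-SVP in the gas phase and a barrier is counted from the separated molecules, unless something else is named. For this fork, the reaction energy in electronic energy between the separate, relaxed molecules of the two sides at ωB97M-V/def2-TZVP//B3LYP-D3(BJ)/def2-SVP in the gas phase on path 1, -62.2 kcal/mol, and that on path 2, -61.8 kcal/mol, are about the same.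

How high is the transition state on each pairing? On the barriers, the barrier in electronic energy above the separated molecules at ωB97M-V/def2-TZVP//B3LYP-D3(BJ)/def2-SVP in the gas phase on path 1, 21.9 kcal/mol, and that on path 2, 21.8 kcal/mol, are about the same. Is there a gap to speak of? The barrier in electronic energy above the separated molecules at ωB97M-V/def2-TZVP//B3LYP-D3(BJ)/def2-SVP in the gas phase of path 2 and that of path 1 lie 0.1 kcal/mol apart, which counts as about the same. Does either pairing stand out from the other? Path 2 and path 1 lie too close to name a winner.

That leaves the transition states themselves and how they are built. The bond orders are of Wiberg's kind, in the IAO basis and the charges are IAO charges, at B3LYP-D3(BJ)/def2-SVP. Where on the path do the two structures stand? In the calculation, the transition state is early in both paths. As for what they have in common, the two paths are about the same in the mean share of their change in bond order that the two forming bonds have made and the charge on C1, all at the transition state.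

What differs is the balance between the two new bonds. How evenly does each pair form? The synchronicity at the transition state of path 1, 0.65, is smaller than that at the transition state of path 2, 0.90. On path 1, which of its two new bonds has come further? C1-C8 is further along than C7-C5 at the transition state of path 1.

The charges are the next question. C7 meets a different partner on each path: C5 on path 1 and C8 on path 2. The charge on C7 at the transition state of path 2, -0.12 e, is more negative than that at the transition state of path 1, -0.09 e. What do the two carbons of the former triple bond carry? Path 1 has C5 with a charge of -0.13 e at the transition state of path 1 and C8 with a charge of 0.03 e. Path 2 has C5 with a charge of -0.12 e at the transition state of path 2 and C8 with a charge of 0.02 e.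

One question remains: what do the barriers come to at the level of the geometries? The barrier in electronic energy above the separated molecules at B3LYP-D3(BJ)/def2-SVP in the gas phase on path 2, 16.6 kcal/mol, is higher than that on path 1, 14.7 kcal/mol.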